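A: The bonds to make and break are read from `C[C:7](/[CH:3]=[N:8]/Cc1ccccc1)=[N+:1]=[N-:9]>>C[c:7]1[cH:3][n:8](Cc2ccccc2)[n:9][n:1]1`: N8-N9 forms, and no bond breaks.

B: Nothing breaks at all? Then what does the open chain look like?

A: C7 carries the methyl group and is the carbon of the diazo group. N1 is the middle nitrogen of that group and N9 is its end. C7 is also bonded to C3, the carbon of the imine, and C3 is double-bonded to N8, which carries the benzyl group.

B: So N8 and N9 are the two ends of one chain?

A: Yes, and the chain runs N9, N1, C7, C3, N8. The new bond joins its ends. The product as drawn is a triazole, a ring of five atoms.

B: One new bond leaves the valences unbalanced. What else has to change?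

A: Draw the product with localised bonds. C3-C7 rises to a double bond, and N8-C3 and C7-N1 each drop to a single bond.

B: And N1-N9?

A: It is drawn as a double bond in the diazo group, and the localised product has a double bond there too.

B: What happens to the formal charges?

A: The reactant as drawn has a formal plus on N1 and a formal minus on N9. The product as drawn has no formal charges. N8 ends up bonded to C3, N9 and the benzyl carbon.

B: Do the substituents or the hydrogen on C3 take part?

A: The methyl group stays on C7 and the benzyl group stays on N8, with its phenyl ring as drawn. C3 keeps its hydrogen, the one hydrogen on the product's ring.

B: So this is one ring closure of an open chain. How high is the barrier?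

A: No structure was relaxed in a solvent: each number there rests on single points at the gas-phase geometries and is set against the gas phase; energies are electronic, at B3LYP-D3(BJ)/def2-SVP, the barrier counted from the minimum at the reactant end of the path; 0.5 kcal/mol or less counts as about the same. For this ring closure the calculation finds a barrier of 6.9 kcal/mol in the gas phase.

B: In the conductor-like model acetonitrile raises the barrier by 0.5 kcal/mol and toluene raises it by 0.3 kcal/mol: both count as about the same as in the gas phase.

A: In SMD acetonitrile lowers the barrier by 0.1 kcal/mol and toluene lowers it by 0.4 kcal/mol: both count as about the same as in the gas phase.

B: The two continuum models part most for toluene: SMD gives a barrier 0.7 kcal/mol lower than the conductor-like model.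

A: Charges are IAO charges.

B: The labelled atoms are C3 and N8 of the imine and C7, N1 and N9 of the diazo group; at them N8-N9 forms, C3-C7 gains double-bond character, N8-C3 and C7-N1 each drop to a single bond, and N1-N9 changes in its computed bond order alone.

A: Signs aside, the labelled atoms bear 0.22 e less charge at the transition state than at the reactant end of the path.

B: Take 100 steps computed alike whose labelled atoms bear over 0.10 e less charge, signs aside, at the transition state: acetonitrile in the conductor-like model lowers the barrier in 31 of them, leaves it about the same in 35 and raises it in 34; this step is among the 35 with about the same barrier; in SMD acetonitrile leaves this step's barrier about the same.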